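The ring in which the bonds change holds six atoms at the saddle point of `Cl[C:3]1=[CH:9]C[CH:5]=[CH:8]1.CCC(=O)/[CH:2]=[CH:6]\C>>CCC(=O)[C@@H:2]1[C@H:5]2C[C@H:9]([C:3](Cl)=[CH:8]2)[C@@H:6]1C`: C9, C3, C8, C5, C2 and C6. As drawn, from left to right, this step is a Diels-Alder reaction.

What can be read off the drawing? The five-membered ring carries chlorine on C3, and its double bonds are C9-C3 and C8-C5. The open-chain partner has its double bond at C6-C2, with the propanoyl group on C2 and a methyl group on C6. Two bonds form, C9-C6 and C5-C2. C3-C8 rises to a double bond, while C9-C3, C8-C5 and C6-C2 each drop to a single bond. The saddle point found is endo, with the propanoyl carbonyl group s-cis to the C6-C2 double bond.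

Where was that structure found? The saddle point and the minima on both sides were optimised at B3LYP-D3(BJ)/def2-SVP, and each other level named here is a single point on those geometries. A sceptic takes no barrier without its level. How high is the barrier at the geometry's own level? And what does each other level give on the same structures?

Unless the sentence names something else, read every energy as electronic energy at B3LYP-D3(BJ)/def2-SVP in the gas phase and every barrier as measured from the separated molecules. The starting figure is a barrier that comes to 8.3 kcal/mol above the separated molecules, in electronic energy at B3LYP-D3(BJ)/def2-SVP in the gas phase. Remove the dispersion term and the calculation gives a barrier that comes to 20.6 kcal/mol above the separated molecules, in electronic energy at B3LYP/def2-SVP//B3LYP-D3(BJ)/def2-SVP in the gas phase. What comes from another functional on the same basis set? The answer is a barrier that comes to 6.2 kcal/mol above the separated molecules, in electronic energy at PBE0-D3(BJ)/def2-SVP//B3LYP-D3(BJ)/def2-SVP in the gas phase. A third functional on that basis set has a barrier that comes to 12.4 kcal/mol above the separated molecules, in electronic energy at ωB97X-D/def2-SVP//B3LYP-D3(BJ)/def2-SVP in the gas phase. Keep that functional, change the basis set, and the barrier stands as a barrier that comes to 16.4 kcal/mol above the separated molecules, in electronic energy at ωB97X-D/def2-TZVP//B3LYP-D3(BJ)/def2-SVP in the gas phase. The remaining level leaves a barrier that comes to 14.3 kcal/mol above the separated molecules, in electronic energy at ωB97M-V/def2-TZVP//B3LYP-D3(BJ)/def2-SVP in the gas phase.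

What about the two ends of the step? The starting figure here is a reaction energy of -26.3 kcal/mol between the separate, relaxed molecules of the two sides, in electronic energy at B3LYP-D3(BJ)/def2-SVP in the gas phase. With the dispersion term removed, the calculation has a reaction energy of -14.7 kcal/mol between the separate, relaxed molecules of the two sides, in electronic energy at B3LYP/def2-SVP//B3LYP-D3(BJ)/def2-SVP in the gas phase. The second functional brings a reaction energy of -35.9 kcal/mol between the separate, relaxed molecules of the two sides, in electronic energy at PBE0-D3(BJ)/def2-SVP//B3LYP-D3(BJ)/def2-SVP in the gas phase. The third gives a reaction energy of -33.4 kcal/mol between the separate, relaxed molecules of the two sides, in electronic energy at ωB97X-D/def2-SVP//B3LYP-D3(BJ)/def2-SVP in the gas phase on the first basis set and a reaction energy of -27.0 kcal/mol between the separate, relaxed molecules of the two sides, in electronic energy at ωB97X-D/def2-TZVP//B3LYP-D3(BJ)/def2-SVP in the gas phase on the second. The remaining level has a reaction energy of -29.2 kcal/mol between the separate, relaxed molecules of the two sides, in electronic energy at ωB97M-V/def2-TZVP//B3LYP-D3(BJ)/def2-SVP in the gas phase.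

How far does each barrier stand from the geometry's own level? For the dispersion term, at B3LYP-D3(BJ)/def2-SVP, in electronic energy, the D3(BJ) dispersion term lowers the barrier, counted from the separated molecules, by 12.3 kcal/mol. Then the second functional: from B3LYP-D3(BJ)/def2-SVP to PBE0-D3(BJ)/def2-SVP//B3LYP-D3(BJ)/def2-SVP the barrier, counted from the separated molecules, falls by 2.1 kcal/mol; both barriers are in electronic energy in the gas phase. Turning to the third, from B3LYP-D3(BJ)/def2-SVP to ωB97X-D/def2-SVP//B3LYP-D3(BJ)/def2-SVP the barrier, counted from the separated molecules, rises by 4.1 kcal/mol; both barriers are in electronic energy in the gas phase. On the second basis set, from B3LYP-D3(BJ)/def2-SVP to ωB97X-D/def2-TZVP//B3LYP-D3(BJ)/def2-SVP the barrier, counted from the separated molecules, rises by 8.1 kcal/mol; both barriers are in electronic energy in the gas phase. And for the remaining level, from B3LYP-D3(BJ)/def2-SVP to ωB97M-V/def2-TZVP//B3LYP-D3(BJ)/def2-SVP the barrier, counted from the separated molecules, rises by 6.0 kcal/mol; both barriers are in electronic energy in the gas phase.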